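`CCC[C@@H:9]([CH:7]=[CH2:3])[O:2][C:5](C)=[CH2:4]`

The bonds that change run through six atoms, C4, C5, O2, C9, C7 and C3, and at the saddle point these reacting atoms form a ring of six atoms in a chair shape. The starting material is `CCC[C@@H:9]([CH:7]=[CH2:3])[O:2][C:5](C)=[CH2:4]`. In it O2 joins C9, which bears a propyl chain and the vinyl group made of C7 and C3, to C5, which bears a methyl group and the methylene end C4. The product is `CCC/[CH:9]=[CH:7]\[CH2:3][CH2:4][C:5](C)=[O:2]`. Reading one drawing against the other gives the whole change. C4-C3 forms. O2-C9 breaks. C5-O2 rises to a double bond and gives the ketone, and C9-C7 rises to a double bond inside the chain. C4-C5 drops to a single bond, and C7-C3 drops to a single bond. One bond forms and one breaks, all in the same step.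

The saddle point and the minima on both sides were optimised at B3LYP-D3(BJ)/def2-SVP in the gas phase. The two other levels considered are single points on those structures. Two things are then open. By how much does the barrier of this step differ when another level is applied? And how high is it at each level?

A convention is needed before any energy is quoted: energies are given in electronic energy at B3LYP-D3(BJ)/def2-SVP in the gas phase, unless something else is named, and a barrier is counted from the reactant at its lowest located minimum.

The shifts come first. For the first of the other levels, going from B3LYP-D3(BJ)/def2-SVP to M06-2X/6-31G(d)//B3LYP-D3(BJ)/def2-SVP, in electronic energy in the gas phase, raises the barrier, counted from the reactant at its lowest located minimum, by 6.4 kcal/mol. For the second, going from B3LYP-D3(BJ)/def2-SVP to ωB97M-V/def2-TZVP//B3LYP-D3(BJ)/def2-SVP, in electronic energy in the gas phase, raises the barrier, counted from the reactant at its lowest located minimum, by 6.4 kcal/mol.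

The barriers themselves are taken in the same order of levels. At the geometry's own level the calculation gives a 28.1 kcal/mol barrier in electronic energy above the reactant at its lowest located minimum at B3LYP-D3(BJ)/def2-SVP in the gas phase. The first single point yields a 34.4 kcal/mol barrier in electronic energy above the reactant at its lowest located minimum at M06-2X/6-31G(d)//B3LYP-D3(BJ)/def2-SVP in the gas phase. The second single point comes out as a 34.5 kcal/mol barrier in electronic energy above the reactant at its lowest located minimum at ωB97M-V/def2-TZVP//B3LYP-D3(BJ)/def2-SVP in the gas phase.

The reaction energies form a separate matter, and the same order serves for them. The optimised structures have a reaction energy in electronic energy between the separate, relaxed molecules of the two sides at B3LYP-D3(BJ)/def2-SVP in the gas phase that comes to -19.5 kcal/mol. Next stands a reaction energy in electronic energy between the separate, relaxed molecules of the two sides at M06-2X/6-31G(d)//B3LYP-D3(BJ)/def2-SVP in the gas phase that comes to -17.9 kcal/mol. For the remaining level this one case has a reaction energy in electronic energy between the separate, relaxed molecules of the two sides at ωB97M-V/def2-TZVP//B3LYP-D3(BJ)/def2-SVP in the gas phase that comes to -18.7 kcal/mol.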